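Start with what sits where. In `Cl[C:6]#[N+:5][O-:8]` the carbon C6 carries a chlorine and is triple-bonded to N5; N5 holds the formal plus charge, and O8, bonded to N5, holds the formal minus charge. In `CCS(=O)(=O)[C:9]#[N:4]` the carbon C9 carries the sulfur of an ethylsulfonyl group, with two oxygens and an ethyl on that sulfur, and is triple-bonded to N4, which ends the chain. The reaction as drawn: `Cl[C:6]#[N+:5][O-:8].CCS(=O)(=O)[C:9]#[N:4]>>CCS(=O)(=O)[c:9]1[o:8][n:5][c:6](Cl)[n:4]1`. The step drawn here, read from left to right, is a 1,3-dipolar cycloaddition of a nitrile oxide to a nitrile.

The three atoms that react on the chlorine side are C6, N5 and O8, with C6 and O8 as the two ends. On the sulfonyl side the two reacting atoms are C9 and N4. Two bonds form: C6-N4 joins the chlorine-bearing carbon to the nitrile nitrogen, and O8-C9 joins the oxygen to the carbon that carries the sulfonyl group. Nothing breaks in the drawing: every atom of both molecules ends up in the product. C6-N5 and N4-C9 are each drawn as triple bonds in the reactants; in the product neither is triple, and each is a ring bond. N5-O8 is drawn single on both sides of the arrow. At the saddle point the reacting atoms form a ring of five atoms. The product `CCS(=O)(=O)[c:9]1[o:8][n:5][c:6](Cl)[n:4]1` has a new five-membered ring running O8, N5, C6, N4, C9 and back to O8, with chlorine on C6, the ethylsulfonyl group on C9, and the formal charges on N5 and O8 gone.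

Counted from the separated molecules: electronic energies, gas phase, geometries from B3LYP-D3(BJ)/def2-SVP throughout. The barrier of this step: 2.4 kcal/mol at B3LYP-D3(BJ)/def2-SVP; 5.6 kcal/mol at B3LYP-D3(BJ)/def2-TZVP; the move, +3.2 kcal/mol. Its class, 63 steps computed alike, has a median of +2.6 kcal/mol for that change, with eight of ten from +1.9 kcal/mol to +3.4 kcal/mol: this step lies inside that span. What to allow for on a next step of this class computed alike: 0.8 kcal/mol around the barrier at B3LYP-D3(BJ)/def2-SVP with the class's median added, as in eight of ten or more of these steps. For this step the sum is 5.0 kcal/mol and the barrier at B3LYP-D3(BJ)/def2-TZVP 5.6 kcal/mol: 0.6 kcal/mol apart, within the allowance; taken as it is, the barrier at B3LYP-D3(BJ)/def2-SVP misses that at B3LYP-D3(BJ)/def2-TZVP by 3.2 kcal/mol; this step is itself among the 63 steps counted.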